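Notes on one step. The forecaster could see the two structures, the bonds that change, the level, the medium and the question asked, and it could see no number of the calculation. Everything in its forecast would have to come from the drawings.

The step as drawn: `Cl/[CH:8]=[CH:6]\[CH:9]=[CH2:3].c1coc([CH:2]=[O:7])n1>>Cl[C@H:8]1[CH:6]=[CH:9][CH2:3][C@@H:2](c2ncco2)[O:7]1`.

The step drawn here, read from left to right, is a hetero-Diels-Alder reaction of a diene with a heterodienophile.

Partner A is `[CH2:3]=[CH:9]/[CH:6]=[CH:8]\Cl`, which bears C3, C6, C8 and C9, and partner B is `[O:7]=[CH:2]c1ncco1`, which bears C2 and O7.

Reading the drawing: partner A is a chain of four carbons, C8, C6, C9 and C3, with double bonds at C6-C8 and C3-C9, chlorine on C8 and a methylene end at C3. Partner B has its carbonyl group at C2-O7, and C2 is attached to the oxazole ring at the carbon between the ring oxygen and the ring nitrogen. Two bonds form, C3-C2 and C8-O7. In the product the ring runs C8, C6, C9, C3, C2, O7 and back to C8, so it holds six atoms, one of them oxygen. C9-C6 rises to a double bond, while C3-C9, C6-C8 and C2-O7 each drop to a single bond. C8 and C2 end up as stereocentres, C8 holding the chlorine and C2 the oxazole ring.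

Now what the forecaster made of this. The forecaster reasoned that the two new bonds would form out of step. It reasoned that C2 would act as the electrophilic end of the carbonyl and would meet C3 as the most nucleophilic diene terminus. C3-C2 was expected to form first and to be the shorter bond at the saddle point. The forecaster judged the oxygen end a poorer partner for bond formation, and it thought the chlorine on C8 could stabilise positive character building up at C8. C8-O7 was expected to lag and to stay long at the saddle point. The forecaster concluded that a transition state with one bond ahead of the other would sit in the middle of the path overall. The forecaster inferred its barrier from two things: no Lewis acid would activate the carbonyl, and a carbon-oxygen pi bond would have to be sacrificed.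

Distances come first. The calculation has C3-C2 measuring 1.54 Å at the product end of the path and C3-C2 measuring 2.14 Å at the transition state. The forecast of 2.02 Å for C3-C2 proved 0.12 Å too short, which counts as a hit. At the other new bond, the optimised structures have C8-O7 measuring 1.37 Å at the product end of the path and C8-O7 measuring 1.96 Å at the transition state. The forecast of 2.48 Å for C8-O7 proved 0.52 Å too long. The guess that C3-C2 would be the shorter of the two new bonds at the saddle point does not hold.

Next come the bond orders and charges: bond orders are Wiberg bond orders in the IAO basis and charges are IAO charges, at B3LYP-D3(BJ)/def2-SVP. The bond order of C3-C2 at the transition state, 0.42, and that of C8-O7, 0.39, are about the same. Along the carbon chain of partner A, the saddle point has a bond order of 1.45 for C9-C6 at the transition state, a bond order of 1.42 for C3-C9 and a bond order of 1.38 for C6-C8. At the carbonyl there is a bond order of 1.42 for C2-O7.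

How far along are the new bonds? C3-C2 has made 43% of its change in bond order, and C8-O7 has made 37% of its change in bond order. The two forming bonds have made 40% of their change in bond order on average. The blind forecast that the transition state would be central does not hold: this is an early transition state. The path runs in one stage.

Energies now. What follows is electronic energy with zero-point energy at ωB97M-V/def2-TZVP on geometries from B3LYP-D3(BJ)/def2-SVP in the gas phase, with each barrier counted from the separated molecules, wherever nothing else is named. The path computed for this step runs through the exo saddle point, though the endo one is lower in energy. Among the frontier orbitals sit the HOMO of partner A at -6.4 eV at B3LYP-D3(BJ)/def2-SVP and the LUMO of partner B at -2.3 eV at B3LYP-D3(BJ)/def2-SVP. The gap from the HOMO of partner A to the LUMO of partner B at B3LYP-D3(BJ)/def2-SVP, 4.1 eV, is smaller than the gap from the HOMO of partner B to the LUMO of partner A at B3LYP-D3(BJ)/def2-SVP, 6.2 eV. On charge, partner A has given up 0.23 e of charge at the transition state and partner B has taken up 0.23 e of charge at the transition state.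

Overall the step comes with a reaction energy that comes to -26.6 kcal/mol between the separate, relaxed molecules of the two sides, in electronic energy with zero-point energy at ωB97M-V/def2-TZVP//B3LYP-D3(BJ)/def2-SVP in the gas phase. The climb comes out as a 31.5 kcal/mol barrier above the separated molecules, in electronic energy with zero-point energy at ωB97M-V/def2-TZVP//B3LYP-D3(BJ)/def2-SVP in the gas phase. The blind forecast of 25.0 kcal/mol for the barrier in electronic energy with zero-point energy above the separated molecules at ωB97M-V/def2-TZVP//B3LYP-D3(BJ)/def2-SVP in the gas phase proved 6.5 kcal/mol too low.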